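Which bonds change in `CCC[C:6]([S:8][CH2:7][CH:2]=[CH2:5])=[CH2:3]>>CCC[C:6](=[S:8])[CH2:3][CH2:5][CH:2]=[CH2:7]`, and how high is the barrier of this step?

C3-C5 forms and S8-C7 breaks. These are the only two bonds that appear or vanish as drawn, and the other four changes are changes of order. C6-S8 rises to a double bond, C7-C2 rises to a double bond, C3-C6 drops to a single bond and C2-C5 drops to a single bond.

In the reactant, C6 carries the propyl group, the sulfur atom S8 and, through a double bond, the methylene carbon C3. S8 carries a second carbon, the methylene carbon C7, and C7 is joined to C2, which stands in a double bond to the methylene end C5. Read from end to end, the reacting atoms make an open chain: C3, C6, S8, C7, C2, C5, with a double bond at each end and sulfur between them. The ends of this chain are C3 and C5, so the new bond joins the outer carbons of the two double bonds. The propyl group stays on C6 and takes no part.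

In the product, sulfur is bound to C6 alone, through a double bond, so the sulfide has become a thioketone. C6 carries the propyl group and C3, C3 is bonded to C5, C5 to C2, and C2 stands in a double bond to C7, now the methylene end of a terminal alkene. The allyl unit has changed its point of attachment: it was held through C7 to sulfur and is held through C5 to C3. Both structures are neutral, with no formal charge on any atom.

At the transition state the reacting atoms form a ring of six atoms, in a boat shape, and the forming C3-C5 and the breaking S8-C7 are both part of that ring. What remains is the height of this saddle point.

Each number in a solvent rests on single points at the gas-phase geometries, in electronic energy at B3LYP-D3(BJ)/def2-SVP, and is set against the gas phase; the barrier is counted from the minimum at the reactant end of the path; up to 0.5 kcal/mol counts as about the same.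

The calculation finds a barrier of 23.3 kcal/mol in the gas phase for this rearrangement.

In the conductor-like model acetonitrile lowers the barrier by 0.7 kcal/mol and toluene lowers it by 0.3 kcal/mol: the second counts as about the same as in the gas phase.

In SMD acetonitrile lowers the barrier by 0.8 kcal/mol and toluene lowers it by 0.7 kcal/mol.

Which of the two continuum models is used, the conductor-like one or SMD, moves the barrier by no more than 0.5 kcal/mol for either solvent.

Charges are IAO charges.

The labelled atoms are C3, C6, S8, C7, C2 and C5, the chain as drawn from the methylene end of the vinyl unit to the methylene end of the allyl unit, and at them C3-C5 forms, S8-C7 breaks, C6-S8 and C7-C2 rise to double bonds, and C3-C6 and C2-C5 drop to single bonds.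

The labelled atoms bear 0.24 e less charge, whatever its sign, at the transition state than at the reactant end of the path.

In every 100 steps computed alike whose labelled atoms bear over 0.10 e less charge, signs aside, at the transition state, acetonitrile in the conductor-like model lowers the barrier in 31, raises it in 33 and leaves it about the same in 36: this step belongs to the 31 with the lower barrier; in SMD acetonitrile lowers this step's barrier. B3LYP-D3(BJ)/def2-SVP puts this step's gas-phase barrier too low: on the same geometries ωB97M-V/def2-TZVP gives 31.4 kcal/mol.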